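`CC(C)(C)[C+]([CH:9]=[CH2:8])[CH:7]=[CH2:1]>>CC(C)(C)C1=[CH:7][CH2:1][CH2:8][CH+:9]1`

`Clc1ccc([C+]([CH:9]=[CH2:8])[CH:7]=[CH2:1])cc1>>Clc1ccc(C2=[CH:7][CH2:1][CH2:8][CH+:9]2)cc1`

The two reactions shown share their class: either one, taken from left to right as drawn, is a 4 pi electrocyclic ring closure of a pentadienyl cation.

Swap one group and you pass from one reaction to the other: the tert-butyl group of the tert-butyl member stands where the 4-chlorophenyl member has its 4-chlorophenyl group. The left-hand side of each is an open-chain cation. Its central, unlabelled carbon bears the formal positive charge, the changed group and two arms, one with the C7-C1 double bond and one with the C8-C9 double bond. The right-hand side of each is a five-membered ring cation built from that central carbon, C7, C1, C8 and C9. C8-C1 forms, joining the two arm ends. C7-C1 drops to a single bond, and C8-C9 drops to a single bond. A new double bond links the central carbon to C7, and the formal positive charge now stands on C9. The changed group sits on the central carbon on both sides, so it is on an atom whose bonds change, next to C7 and C9. In the 4-chlorophenyl member, the chlorine stands further off, on the phenyl ring carbon opposite the point of attachment.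

Lower means more negative or less positive, and a lower member is named only where the two differ by more than 1.0 kcal/mol; the structures of reactants and products were optimised once, at B3LYP-D3(BJ)/def2-SVP, and their harmonic frequencies come from that level too; either member's reaction energy is a difference between the reactant and the product, each at its lowest located minimum: right-hand side less left-hand side; the four reaction energies are computed at B3LYP-D3(BJ)/def2-SVP for the gas phase; a molecule's zero-point-corrected energy takes in, beside the electronic energy, the energy that its harmonic vibrations keep at absolute zero.

For the reaction energy in electronic energy the calculation returns -19.5 kcal/mol for the tert-butyl member and -7.8 kcal/mol for the 4-chlorophenyl member; the two differ by 11.7 kcal/mol, with the tert-butyl member the lower.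

The tert-butyl member has a reaction energy of -18.9 kcal/mol in the zero-point-corrected energy, the 4-chlorophenyl member one of -7.6 kcal/mol; the two differ by 11.3 kcal/mol, with the tert-butyl member the lower.

Run the 4-chlorophenyl member's reaction forwards and the tert-butyl member's backwards, on paper: the energy of that exchange is the 4-chlorophenyl member's reaction energy less the tert-butyl member's.

The step from electronic energy to the zero-point-corrected energy changes the reaction energy of the tert-butyl member by +0.6 kcal/mol and that of the 4-chlorophenyl member by +0.2 kcal/mol; the difference was +11.7 kcal/mol and becomes +11.3 kcal/mol: a change of 0.4 kcal/mol.

For 46 counted pairs from 33 reactions of the class, the median shift of a reaction energy is 0.6 kcal/mol in size, the median change of a difference 0.3 kcal/mol; eight in ten differences change by 0.4 kcal/mol or less; of 44 pairs with a lower member in electronic energy, that member is still the lower in the zero-point-corrected energy in 44, the other one in none, and the call is too close in none; this pair is one of the pairs counted for the class.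

For one more pair from the class, the difference in electronic energy serves as the estimate in the zero-point-corrected energy, to within 0.4 kcal/mol eight times out of ten; of the 44 ranked pairs the ranking survives in 44; single reaction energies are shifted at least twice as much, 0.6 kcal/mol against 0.3 kcal/mol in the median; the 0.4 kcal/mol reflects how the differences scatter, not how accurate the harmonic treatment is.

Held against that rule, this pair's difference changes by 0.4 kcal/mol, within the rule's 0.4 kcal/mol; the tert-butyl member stays the lower member, in electronic energy and in the zero-point-corrected energy.

How often such an estimate holds was counted on some computed cases of the class; for further cases it may hold less often.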